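Which groups sit on the reacting atoms in `O=[C:4]1[CH:7]=[C:8](Cl)[C@H:3]1c1ccncc1>>O=[C:4]=[CH:7]/[C:8](Cl)=[CH:3]/c1ccncc1`? The reactant on the left has a four-membered carbon ring. Its atom C4 carries the carbonyl oxygen, and C7 carries a hydrogen. C8 carries the chlorine. C3 is the saturated ring carbon: it carries a hydrogen and a pyridyl ring, attached through the carbon opposite the ring nitrogen. Within the four-membered ring C4 is joined to C7 and to C3, C7 and C8 share the double bond, and C8 is joined to C3.

What is different on the right? The ring is gone, and an open chain stands in its place. The oxygen is still on C4, the chlorine is still on C8, and the pyridyl ring is still on C3. The chain now has a cumulated end, with C4 double-bonded both to its oxygen and to C7. C4-C3 breaks. C4-C7 rises to a double bond, C8-C3 rises to a double bond, and C7-C8 drops to a single bond. As drawn, from left to right, this step is an electrocyclic ring opening of a cyclobutenone to a vinylketene.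

What should this step look like, judged from the structures alone? The forecaster reasoned that the electrons would reorganize in a closed loop, and it concluded that the path should run as a single passage over one saddle. It argued that no intermediate could form because the double bonds of the open chain would exist only once the ring was gone. The forecaster thought that the open chain would lie not much below the reactant, and it concluded that the transition state should sit roughly midway. On the height of the barrier, the forecaster reasoned that the carbonyl group at C4 would ease the passage because the forming ketene would accept the electron density released from the breaking bond. It reasoned that the pyridyl ring on C3 would conjugate with the developing double bond at that carbon, and that this would lower the barrier. The forecaster argued that the chlorine on C8 would have only a mild effect, with its lone pairs helping the transition state slightly.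

Which energies and bond orders are meant from here on? Barriers are counted from the minimum at the reactant end of the path; unless something else is named they are given in electronic energy, in the gas phase, at B3LYP-D3(BJ)/def2-SVP. Bond orders are Wiberg bond orders in the IAO basis.

How does the ring bond look on the climb? The bond to watch is C4-C3, the link between the carbonyl carbon and the carbon with the pyridyl ring. In the calculation, at 25% of the stretch of the path in which the bonds change the electronic energy at B3LYP-D3(BJ)/def2-SVP in the gas phase is 11.4 kcal/mol above the minimum at the reactant end of the path, with C4-C3 at 1.81 Å (bond order 0.72).

Where is the top of the path, and how high is it? The transition state lies at 57% of the stretch of the path in which the bonds change. The calculation gives an 18.1 kcal/mol barrier in electronic energy above the minimum at the reactant end of the path at B3LYP-D3(BJ)/def2-SVP in the gas phase. Beside it stands a 23.2 kcal/mol barrier in electronic energy above the minimum at the reactant end of the path at ωB97M-V/def2-TZVP//B3LYP-D3(BJ)/def2-SVP in the gas phase. Concerning the height of that saddle, the blind forecast of 26.0 kcal/mol for the barrier in electronic energy above the minimum at the reactant end of the path at B3LYP-D3(BJ)/def2-SVP in the gas phase came out 7.9 kcal/mol too high.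

How far has the breaking bond come around this point? C4-C3 reaches half of its change at 52% of the stretch of the path in which the bonds change. As to the position of the saddle on the path, the blind forecast that the transition state would be central holds: judged by how far the bond changes have come, the transition state is central.

Past the saddle, what is left of the link between the carbonyl carbon and the carbon with the pyridyl ring? Next, at 74% of the stretch of the path in which the bonds change the electronic energy at B3LYP-D3(BJ)/def2-SVP in the gas phase is 15.2 kcal/mol above the minimum at the reactant end of the path, with C4-C3 at 2.30 Å (bond order 0.20). The point at 74% of that stretch is not the path's end: its energy stands 19.4 kcal/mol above the minimum at the product end of the path. The step as a whole has a reaction energy of -4.2 kcal/mol in electronic energy between the minima at the two ends of the path at B3LYP-D3(BJ)/def2-SVP in the gas phase.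

How many stages does the path have? The blind forecast that the path would run in one stage holds: along the path the bonds change in one stage.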